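Read from the structures in `C/[N:5]=[N+:2](\C)[N-:4]C(=O)C(F)(F)F.C1CC1[CH:6]=[CH2:8]>>C[N:5]1[N:2](C)[N:4](C(=O)C(F)(F)F)[C@H:6](C2CC2)[CH2:8]1`, each of the three nitrogens in the chain carries a substituent: a methyl group on N5, a second methyl group on N2 and a trifluoroacetyl group on N4. As drawn, from left to right, this step is a 1,3-dipolar cycloaddition of an azimine to an alkene. The azimine `C/[N:5]=[N+:2](\C)[N-:4]C(=O)C(F)(F)F` is an open chain of three nitrogen atoms. N5 is joined to N2 by a double bond; N2 bears the formal positive charge, and N4, joined to N2 by a single bond, bears the formal negative charge. The carbonyl carbon of the trifluoroacetyl group is bonded directly to N4, and the three fluorines stand on the neighbouring carbon. The alkene `C1CC1[CH:6]=[CH2:8]` is vinylcyclopropane: C6 bears the cyclopropyl group and one hydrogen, and C8 is a terminal methylene. The three-membered ring holds none of the bonds that change in this step.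

The two new bonds join the ends of the nitrogen chain to the ends of the alkene: N5-C8 forms at the methylene end, and N4-C6 forms at the carbon that bears the cyclopropyl group. N5-N2 drops to a single bond, and C8-C6 drops to a single bond. N2-N4 is drawn as a single bond on both sides of the arrow. At the transition state the reacting atoms form a ring of five atoms, and its shape is endo.

The product `C[N:5]1[N:2](C)[N:4](C(=O)C(F)(F)F)[C@H:6](C2CC2)[CH2:8]1` holds a new five-membered ring of N5, N2, N4, C6 and C8, and it carries no formal charges. C6 is now a stereocentre that bears N4, C8, the cyclopropyl group and one hydrogen, and C8 is a methylene bonded to N5.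

On geometries from B3LYP-D3(BJ)/def2-SVP throughout: electronic energies in the gas phase, with barriers from the separated molecules. 12.6 kcal/mol at M06-2X/def2-TZVP, 11.1 kcal/mol at ωB97M-V/def2-TZVP: this step's barrier moves by -1.5 kcal/mol between the two. The 154 steps of its class computed alike show -0.6 kcal/mol in the median for that change, eight of ten between -1.4 kcal/mol and +0.2 kcal/mol: this step lies under the lower end of that span. What to allow for on a next step of this class computed alike: 0.8 kcal/mol around the barrier at M06-2X/def2-TZVP with the class's median added, as in eight of ten or more of these steps. Held against this step: the sum, 12.0 kcal/mol, lies 0.9 kcal/mol from the barrier at ωB97M-V/def2-TZVP, 11.1 kcal/mol: outside the allowance.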